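How high is the barrier on the endo path and on the exo path when this diene meets its sulfur partner, and in what do the two transition states differ?

That is a good pair of questions, so let us go slowly and begin with what the two paths share. Both start from the same two molecules, the diene `C/[CH:3]=[CH:7]/[CH:4]=[CH:9]/C` and the partner `C[CH:5]=[S:6]`, which carries a carbon-sulfur double bond. The exo path is drawn as `C/[CH:3]=[CH:7]/[CH:4]=[CH:9]/C.C[CH:5]=[S:6]>>C[C@@H:3]1[CH:7]=[CH:4][C@H:9](C)[S:6][C@H:5]1C`, and the endo path as `C/[CH:3]=[CH:7]/[CH:4]=[CH:9]/C.C[CH:5]=[S:6]>>C[C@@H:3]1[CH:7]=[CH:4][C@H:9](C)[S:6][C@@H:5]1C`.

Take a pencil and read the atoms off the drawings. C3 and C9 are the ends of the diene, each with a methyl group, and C7 and C4 are its inner carbons. In the partner, C5 carries a methyl group and is double-bonded to S6. Two new bonds form, C3-C5 and C9-S6. One end of the diene takes the carbon of the partner, and the other end takes the sulfur. Now trace the ring from C3 to C7, to C4, to C9, to S6, to C5 and back to C3: that is a ring of six atoms, with sulfur in it. C5-S6 drops to a single bond, C3-C7 drops to a single bond, C4-C9 drops to a single bond, and C7-C4 rises to a double bond.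

The same drawn changes stand on both paths. What separates the paths is their name, endo or exo, and the two drawn products differ in the configuration at C5 alone. At the transition state of each path the reacting atoms form a ring of six atoms.

That leaves three things open. How far have the two new bonds come at each transition state? How high is each barrier? And in what do the two transition states differ?

One convention comes in here: by bond order is meant the Wiberg bond order in the IAO basis, by charge the IAO charge, at B3LYP-D3(BJ)/def2-SVP. Start with the exo path, where the optimised structure has C3-C5 at 2.30 Å and C9-S6 at 2.45 Å at the exo transition state. On that path, C9-S6 and C3-C5 are about equally far along at the exo transition state. Now turn to the endo path, whose optimised structure has C3-C5 at 2.24 Å and C9-S6 at 2.56 Å at the endo transition state. As for the place of these saddle points along the reaction, the transition state is early in both paths.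

Next come the energies. In everything that comes now, the level is ωB97M-V/def2-TZVP//B3LYP-D3(BJ)/def2-SVP in the gas phase, the energies are given in electronic energy and a barrier is counted from the separated molecules, unless something else is named. Begin with the two ends of each path: the reaction energy in electronic energy between the separate, relaxed molecules of the two sides at ωB97M-V/def2-TZVP//B3LYP-D3(BJ)/def2-SVP in the gas phase on the endo path, -40.2 kcal/mol, and that on the exo path, -39.9 kcal/mol, are about the same. Now for the barriers themselves: from the endo path to the exo path the barrier in electronic energy above the separated molecules at ωB97M-V/def2-TZVP//B3LYP-D3(BJ)/def2-SVP in the gas phase goes up by 1.5 kcal/mol, from 9.6 kcal/mol to 11.1 kcal/mol. Of these two routes, the calculation has this outcome: the endo path is favoured over the exo path, of the paths computed. A second pair of barriers stands beside that one: the barrier in electronic energy above the separated molecules at B3LYP-D3(BJ)/def2-SVP in the gas phase on the endo path, 3.8 kcal/mol, is lower than that on the exo path, 5.1 kcal/mol.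

Now let us set the two transition states side by side, one question at a time. What happens at the new carbon-carbon bond? There, C3-C5 at the endo transition state, 2.24 Å, is shorter than that bond at the exo transition state, 2.30 Å. And at the new bond to sulfur? There, C9-S6 at the endo transition state, 2.56 Å, is longer than that bond at the exo transition state, 2.45 Å.

Charges are the next thing to ask about. On the two diene ends that take up the new bonds, the two paths are about the same in the charge on C3 and the charge on C9, all at the transition state. The partner's two atoms are where to look next. At its carbon, the charge on C5 at the endo transition state, -0.20 e, is more positive than that at the exo transition state, -0.23 e. At its sulfur, the charge on S6 at the exo transition state, -0.06 e, is more positive than that at the endo transition state, -0.12 e.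

One last question remains for this pair. Does the C9-S6 distance at the transition state go along with the barrier here?

In this pair the lower barrier in electronic energy above the separated molecules at ωB97M-V/def2-TZVP//B3LYP-D3(BJ)/def2-SVP in the gas phase goes with the longer C9-S6 distance at the transition state.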